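`CO[CH2:7][C:8]1([N+:1](=[O:2])[O-:5])CCCC1`

How high is the barrier of this step, and what number does each level of theory give?

Let us begin with the drawing and leave the energies for later. C8 belongs to a cyclopentane ring and carries the nitro group through N1, so C8 has no hydrogen of its own. Next to it stands C7, a methylene carbon that also bears a methoxy group. One of the two hydrogens on C7 is named H7. In the nitro group, N1 has a formal positive charge and O5 a formal negative one, while O2 is drawn double-bonded to N1.

The reaction as drawn is `CO[CH2:7][C:8]1([N+:1](=[O:2])[O-:5])CCCC1>>CO[CH:7]=[C:8]1CCCC1.[N:1](=[O:2])[OH:5]`. The step drawn here, read from left to right, is a five-centre loss of nitrous acid from a nitroalkane.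

Now read the labels across the arrow. H7-C7 breaks and C8-N1 breaks, so two bonds break, and one new bond forms, H7-O5. C7-C8 rises to a double bond. The ring stays intact on the product side, and the methoxy group stays on C7. The second product holds N1, O2, O5 and H7.

What does reaching the saddle point cost, and what does the whole step cost? How far do these numbers differ from level to level?

The saddle point and the minima on both sides were optimised at B3LYP-D3(BJ)/def2-SVP, and each other level is a single point on those structures. The level is B3LYP-D3(BJ)/def2-SVP in the gas phase, the energies are given in electronic energy and a barrier is counted from the reactant at its lowest located minimum, unless something else is named.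

For the saddle point, the calculation finds a 43.1 kcal/mol barrier in electronic energy above the reactant at its lowest located minimum at B3LYP-D3(BJ)/def2-SVP in the gas phase. The first single point returns a 44.2 kcal/mol barrier in electronic energy above the reactant at its lowest located minimum at B3LYP/6-31G(d)//B3LYP-D3(BJ)/def2-SVP in the gas phase. The second single point arrives at a 49.0 kcal/mol barrier in electronic energy above the reactant at its lowest located minimum at M06-2X/6-311+G(d,p)//B3LYP-D3(BJ)/def2-SVP in the gas phase.

Now the two sides of the arrow, in the same order. The optimised structures give a reaction energy that comes to 24.6 kcal/mol in electronic energy between the separate, relaxed molecules of the two sides at B3LYP-D3(BJ)/def2-SVP in the gas phase. The first single point returns a reaction energy that comes to 18.6 kcal/mol in electronic energy between the separate, relaxed molecules of the two sides at B3LYP/6-31G(d)//B3LYP-D3(BJ)/def2-SVP in the gas phase. The second single point arrives at a reaction energy that comes to 23.0 kcal/mol in electronic energy between the separate, relaxed molecules of the two sides at M06-2X/6-311+G(d,p)//B3LYP-D3(BJ)/def2-SVP in the gas phase.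

Back to the barrier, with each single point set beside the level of the geometry. Going from B3LYP-D3(BJ)/def2-SVP to B3LYP/6-31G(d)//B3LYP-D3(BJ)/def2-SVP, in electronic energy in the gas phase, raises the barrier, counted from the reactant at its lowest located minimum, by 1.1 kcal/mol. For the second single point, going from B3LYP-D3(BJ)/def2-SVP to M06-2X/6-311+G(d,p)//B3LYP-D3(BJ)/def2-SVP, in electronic energy in the gas phase, raises the barrier, counted from the reactant at its lowest located minimum, by 5.9 kcal/mol.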